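Which bonds have to be made and broken, and between which labelled atoms, in `O=[C:9]([CH:7]=[N+:8]=[N-:2])[CH2:6]Oc1ccccc1>>[N:2]#[N:8].O=[C:9]=[CH:7][CH2:6]Oc1ccccc1`?

The step drawn here, read from left to right, is a Wolff rearrangement.

The left side holds one molecule, a diazo ketone. Its carbonyl carbon C9 is bonded to two carbons: the methylene carbon C6, which bears the phenoxy group, and the diazo carbon C7, which bears one hydrogen and the two-nitrogen chain of N8 and N2. That chain is drawn with a formal positive charge on N8 and a formal negative charge on N2. The right side holds two molecules. One is dinitrogen, built from N8 and N2 alone and free of formal charge. The other is a ketene, also free of formal charge, and it carries the phenoxy group on C6. One bond forms: C6-C7 is the new bond, and it joins the methylene carbon to the former diazo carbon. Two bonds break: C6-C9 is lost from the carbonyl carbon, and C7-N8 is lost from the diazo carbon, which parts the nitrogen pair from the carbon chain. C9-C7 rises to a double bond, and N8-N2 rises to a triple bond.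

In this class one molecule becomes two; the geometries, the harmonic frequencies and the energies all come from one level, B3LYP-D3(BJ)/def2-SVP in the gas phase; the two reaction energies told here are taken between the separate, relaxed molecules of the two sides, as the product side's energy less the reactant side's; free energies are for ideal gases at 298.15 K, each species at 1 atm. In electronic energy the reaction energy is -21.8 kcal/mol, in free energy -34.6 kcal/mol: this step's correction comes to -12.8 kcal/mol. The entropy term alone comes to -11.0 kcal/mol: two molecules move and turn freely where one did, and what was vibration is now free motion; the remaining -1.8 kcal/mol of the correction comes from zero-point energy and thermal enthalpy. Across all classes, over 8,144 computed steps in which one molecule becomes two (none larger than 24 non-hydrogen atoms), the median correction is -15.1 kcal/mol, four in five from -17.1 kcal/mol to -13.3 kcal/mol; a step of an unknown class can go by this: take 15.1 kcal/mol off its electronic reaction energy, give or take 2.0 kcal/mol. The margin is too narrow for some kinds of splitting, though, which take off about 18 kcal/mol. In this class by itself 110 steps are counted: a median correction of -12.7 kcal/mol, with four in five from -13.3 kcal/mol to -12.1 kcal/mol; this step lies inside that range. The finer rule puts the reaction energy in free energy of a further step of the class at its electronic reaction energy less 12.7 kcal/mol, margin 0.6 kcal/mol (how far that range reaches from its median); a margin here is on the correction alone, not on the reaction energy's own accuracy. For this step the coarser estimate is -36.9 kcal/mol, the computed value -34.6 kcal/mol: 2.3 kcal/mol away, outside the coarser rule's margin of 2.0 kcal/mol. With the class known, -21.8 kcal/mol less 12.7 kcal/mol comes to -34.5 kcal/mol, which leaves 0.1 kcal/mol to the computed -34.6 kcal/mol, inside the class's margin of 0.6 kcal/mol; of the two the class's rule lands nearer. On the same geometries the more reliable ωB97M-V/def2-TZVP gives this step an electronic reaction energy of -33.1 kcal/mol.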